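`CO/[CH:6]=[CH:4]/[C:1](Cl)=[CH:7]\[CH3:8]`

Read the structures. C6 carries the methoxy group and one hydrogen, and it is double-bonded to C4. C8 is the terminal methyl carbon, bonded to C7, and H8 is one of its three hydrogens. The chlorine sits on C1, which links C4 and C7, in the middle of the chain between the two reacting carbons. The chain runs C6, C4, C1, C7, C8. The whole step as drawn: `CO/[CH:6]=[CH:4]/[C:1](Cl)=[CH:7]\[CH3:8]>>CO[CH2:6]/[CH:4]=[C:1](/Cl)[CH:7]=[CH2:8]`.

H8-C8 breaks and H8-C6 forms. Around them, C8-C7 and C1-C4 rise to double bonds, while C7-C1 and C4-C6 drop to single bonds. The step drawn here, read from left to right, is a [1,5]-sigmatropic hydrogen shift. C6 ends with two hydrogens beside the methoxy group, and C8 ends as a methylene end.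

The forecaster reasoned that the main cost would lie in the bridge that H8 would make between C8 and C6. It expected the chlorine on C1 to polarise the chain only slightly. It thought the methoxy group would matter more. It reasoned that the conjugation of the oxygen with the chain would be lost at C6. It expected C6 to be a good acceptor for the arriving hydrogen, and that would help the barrier. It judged that these effects would leave a barrier close to that of simple dienes. It reasoned that H8 would pass between two carbons of one cyclic array in a single event. It expected the two bonds to change together. It expected a central transition state with H8 close to midway. It expected a single smooth stage along the path.

Next, the path from its reactant end. What follows is electronic energy at B3LYP-D3(BJ)/def2-SVP in the gas phase, with each barrier counted from the minimum at the reactant end of the path, wherever nothing else is named. By bond order is meant the Wiberg bond order in the IAO basis, by charge the IAO charge.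

Look at H8 and its two carbons, C8 and C6: the point at 5% of the stretch of the path in which the bonds change has an electronic energy at B3LYP-D3(BJ)/def2-SVP in the gas phase of 18.5 kcal/mol above the minimum at the reactant end of the path, with 1.99 Å for H8-C6 (bond order 0.05), 1.11 Å for H8-C8 (0.89).

Where does the transition state lie? The transition state is reached at 50% of the stretch of the path in which the bonds change.

And how do H8-C8 and H8-C6 compare there? At the transition state, H8-C8 and H8-C6 are about equally far along. The blind forecast that the transition state would be central holds: the two forming and breaking bonds have made 53% of their change in bond order at the transition state, on average: by that measure (under 40% early, over 60% late) it is central; where it lies on the way, in per cent of the stretch, is another measure.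

How high is the climb? The calculation gives a 42.3 kcal/mol barrier above the minimum at the reactant end of the path, in electronic energy at ωB97M-V/def2-TZVP//B3LYP-D3(BJ)/def2-SVP in the gas phase. On the path itself the climb comes out as a 38.6 kcal/mol barrier above the minimum at the reactant end of the path, in electronic energy at B3LYP-D3(BJ)/def2-SVP in the gas phase. The blind forecast of 33.0 kcal/mol for the barrier in electronic energy above the minimum at the reactant end of the path at B3LYP-D3(BJ)/def2-SVP in the gas phase came out 5.6 kcal/mol too low.

For the shape of the path, the blind forecast that the path would run in one stage holds: along the path the bonds change in one stage.

Bond by bond, H8-C8 reaches half of its change at 48% of the stretch of the path in which the bonds change, and H8-C6 reaches half of its change at 50% of that stretch. Turning to the sequence, the blind forecast that the two bonds would change together along the path is left without a verdict here.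

Then H8 with C6 and C8 again: the point at 98% of the stretch of the path in which the bonds change has an electronic energy at B3LYP-D3(BJ)/def2-SVP in the gas phase of 22.8 kcal/mol above the minimum at the reactant end of the path, with 1.11 Å for H8-C6 (bond order 0.87), 1.99 Å for H8-C8 (0.05).

The path goes on beyond the point at 98% of that stretch: the energy there is still 13.2 kcal/mol above the minimum at the product end of the path. The calculation finds a reaction energy that comes to 9.6 kcal/mol between the minima at the two ends of the path, in electronic energy at B3LYP-D3(BJ)/def2-SVP in the gas phase.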